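I start with what the forecaster could see. It had the two drawn structures, `CC(C)=NNO` and `[H]/[O+]=N/N[C-](C)C`, the list of bonds that change, the level and the medium. It had no energy, no length, no bond order. I put myself in the same seat and read the drawing.

The reaction is `C[C:5](C)=[N:9][NH:8]O>>[H]/[O+]=[N:8]/[NH:9][C-:5](C)C`. H8 sits on N8, the nitrogen that also carries the hydroxyl group. N8 is joined directly to N9, and N9 is double-bonded to C5, which carries two methyl groups. In the product the former H8 sits on N9. I write down what has to happen. N8-H8 breaks. N9-H8 forms. As drawn, C5-N9 drops to a single bond, and the bond from N8 to the oxygen rises to a double bond. C5 ends with a formal negative charge and the oxygen with a formal positive one. The hydrogen moves between two atoms that are bonded to each other.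

Now the forecaster's line of thought. The forecaster reasoned that the product separates charge and, mistakenly, that nothing in the molecule would spread the negative charge on C5; the product is an azomethine imine, in which C5 shares that charge with N8 by resonance. On that mistaken premise, it expected the methyl groups to make that carbanion worse. It thought that H8 would have to bridge N8 and N9 in a tight arrangement with bent partial bonds. The forecaster judged that the nitrogen lone pairs would give no help at the bridging position. From both arguments it expected a costly transfer. The forecaster also argued that a product so poor in energy should pull the transition state toward itself. It expected N8-H8 to be clearly stretched there, and it expected N9-H8 to stand close to its final length.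

I turn to the calculation, geometry before energy. At the reactant end of the path I find N8-H8 at 1.02 Å at the reactant end of the path. Then the saddle point, where the optimised structure has N8-H8 at 1.39 Å at the transition state. For this breaking bond, the forecast of 1.30 Å for N8-H8 is 0.09 Å shorter than the calculated value and counts as a hit. The other bond to H8 comes next. The same structure has N9-H8 at 1.13 Å. The forecast of 1.18 Å for N9-H8 is 0.05 Å longer than the calculated value and counts as a hit. The end value is N9-H8 at 1.03 Å at the product end of the path.

How far have the two bonds come in bond order? One convention before I go on: charges are IAO charges and bond orders are Wiberg bond orders in the IAO basis, at B3LYP-D3(BJ)/def2-SVP. With that fixed, N9-H8 has made 66% of its change in bond order at the transition state, and N8-H8 has made 69% of its change in bond order. I also note a C5-N9 bond order of 1.56. On the position of the saddle point along the path, the blind forecast that the transition state would be late holds: this is a late transition state.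

The energy is what remains. I fix the convention: unless something else is named, an energy here is an electronic energy at ωB97M-V/def2-TZVP on geometries from B3LYP-D3(BJ)/def2-SVP in the gas phase, and a barrier is counted from the minimum at the reactant end of the path. The reaction itself comes with a 20.0 kcal/mol reaction energy in electronic energy between the minima at the two ends of the path at ωB97M-V/def2-TZVP//B3LYP-D3(BJ)/def2-SVP in the gas phase. How high is the climb? I commit to one figure, and the calculation gives a barrier in electronic energy above the minimum at the reactant end of the path at ωB97M-V/def2-TZVP//B3LYP-D3(BJ)/def2-SVP in the gas phase that comes to 66.1 kcal/mol. Set against that figure, the blind forecast of 53.0 kcal/mol for the barrier in electronic energy above the minimum at the reactant end of the path at ωB97M-V/def2-TZVP//B3LYP-D3(BJ)/def2-SVP in the gas phase lies 13.1 kcal/mol under the calculated value.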